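`C[C:2]1=[C:3](c2ccc(C#N)cc2)[CH2:6][C:5](=[O:7])[CH2:8]1`

The bonds at stake are C6-C5 and C8-C5, and the whole step stands in this drawing: `C[C:2]1=[C:3](c2ccc(C#N)cc2)[CH2:6][C:5](=[O:7])[CH2:8]1>>C[C:2]([C:3](c1ccc(C#N)cc1)=[CH2:6])=[CH2:8].[C-:5]#[O+:7]`. Both of these bonds break, and none is drawn as forming. C5 is the carbonyl carbon, tied to O7 and held between the two methylene carbons C6 and C8. The ring of the ketone has five atoms. C2 carries a methyl group, and C3 carries the aryl ring with its cyano group. On the right of the arrow, C5 and O7 are carbon monoxide, and C6 and C8 are methylene ends. C6-C3 rises to a double bond, C2-C8 rises to a double bond, C5-O7 rises to a triple bond, and C3-C2 drops to a single bond.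

As drawn, from left to right, this step is a cheletropic loss of carbon monoxide from a cyclic ketone to a diene.

A chemist looking at this ketone has a plain question: how high is the barrier? A second question comes straight behind it: which number deserves that name, when one saddle point can be quoted in several kinds of energy and from more than one starting point?

Some ground rules first: the level is ωB97M-V/def2-TZVP//B3LYP-D3(BJ)/def2-SVP in the gas phase and the energies are given in electronic energy, unless something else is named; a barrier is counted from the reactant at its lowest located minimum. In the calculation, the saddle point carries a barrier of 57.3 kcal/mol in electronic energy above the reactant at its lowest located minimum at ωB97M-V/def2-TZVP//B3LYP-D3(BJ)/def2-SVP in the gas phase. That is the bare figure, and the other kinds of energy can now be taken one at a time.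

Zero-point energy comes next, with a barrier of 54.9 kcal/mol in electronic energy with zero-point energy above the reactant at its lowest located minimum at ωB97M-V/def2-TZVP//B3LYP-D3(BJ)/def2-SVP in the gas phase. Going from electronic energy to electronic energy with zero-point energy at B3LYP-D3(BJ)/def2-SVP in the gas phase lowers the barrier, counted from the reactant at its lowest located minimum, by 2.4 kcal/mol. For enthalpy, the computed figure is a barrier of 55.3 kcal/mol in enthalpy above the reactant at its lowest located minimum at ωB97M-V/def2-TZVP//B3LYP-D3(BJ)/def2-SVP in the gas phase. Going from electronic energy to enthalpy at B3LYP-D3(BJ)/def2-SVP in the gas phase lowers the barrier, counted from the reactant at its lowest located minimum, by 2.0 kcal/mol.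

The free energy of activation is the difference in free energy between the transition state and the reactant, the quantity that goes into the rate of a step. Here the calculation arrives at a barrier of 54.5 kcal/mol in free energy (harmonic, 1 atm) above the reactant at its lowest located minimum at ωB97M-V/def2-TZVP//B3LYP-D3(BJ)/def2-SVP in the gas phase. Going from electronic energy to free energy (harmonic, 1 atm) at B3LYP-D3(BJ)/def2-SVP in the gas phase lowers the barrier, counted from the reactant at its lowest located minimum, by 2.8 kcal/mol. Treating the low modes another way gives a barrier of 54.6 kcal/mol in free energy (low modes after Grimme, 1 atm) above the reactant at its lowest located minimum at ωB97M-V/def2-TZVP//B3LYP-D3(BJ)/def2-SVP in the gas phase. Going from electronic energy to free energy (low modes after Grimme, 1 atm) at B3LYP-D3(BJ)/def2-SVP in the gas phase lowers the barrier, counted from the reactant at its lowest located minimum, by 2.7 kcal/mol. What happens on a change of standard state? The harmonic treatment then gives a barrier of 54.5 kcal/mol in free energy (harmonic, 1 M) above the reactant at its lowest located minimum at ωB97M-V/def2-TZVP//B3LYP-D3(BJ)/def2-SVP in the gas phase, and the treatment of the low modes gives a barrier of 54.6 kcal/mol in free energy (low modes after Grimme, 1 M) above the reactant at its lowest located minimum at ωB97M-V/def2-TZVP//B3LYP-D3(BJ)/def2-SVP in the gas phase.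

From where is all this counted? Only one molecule stands on the left of the arrow, so the count begins at that molecule and at no pair of partners. The minimum at the reactant end of the path is a starting point of its own, and from there the calculation has a barrier of 57.3 kcal/mol in electronic energy above the minimum at the reactant end of the path at ωB97M-V/def2-TZVP//B3LYP-D3(BJ)/def2-SVP in the gas phase.

Where does the step lead? The step has a reaction energy of 30.4 kcal/mol in electronic energy between the minima at the two ends of the path at B3LYP-D3(BJ)/def2-SVP in the gas phase. The step shows a reaction energy of 25.3 kcal/mol in electronic energy between the minima at the two ends of the path at ωB97M-V/def2-TZVP//B3LYP-D3(BJ)/def2-SVP in the gas phase.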